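What groups sit on or next to the reacting atoms here? You can read them straight off the reaction as drawn: `C[C:6]#[N+:4][CH-:2]/[C:8](C1CCCC1)=[N:7]/C>>C[c:6]1[n:4][cH:2][c:8](C2CCCC2)[n:7]1C`. As drawn, from left to right, this step is a ring closure of a C-imidoyl nitrile ylide to an imidazole.

Walk along the open chain of the reactant with me, from one end to the other. A methyl group sits on C6, and C6 is joined by a triple bond to N4, which carries the formal positive charge. Next to N4 stands C2, which bears one hydrogen and the formal negative charge. C2 is joined by a single bond to C8. C8 carries the cyclopentyl group and is joined by a double bond to N7, and N7 bears a methyl group of its own. The chain therefore has C6 at one end of the reacting atoms and N7 at the other, each with a methyl group on it.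

What has to change to get from this chain to a ring? You need one new bond, C6-N7, and that is the one bond that forms; no bond breaks. Three bonds among the reacting atoms are then redrawn, if you write the product with localised bonds. C6-N4 drops from a triple to a double bond. C8-N7 drops to a single bond. C2-C8 rises to a double bond.

What do you have at the end? The product, `C[c:6]1[n:4][cH:2][c:8](C2CCCC2)[n:7]1C`, is a neutral imidazole, a five-membered ring of three carbons and two nitrogens. Its new link puts C6, with its methyl group, between N4 and N7.

Gas phase, electronic energies, barriers from the reactant at its lowest located minimum; the geometries come from B3LYP-D3(BJ)/def2-SVP. Between B3LYP-D3(BJ)/def2-SVP and B3LYP-D3(BJ)/def2-TZVP this step's barrier moves by +0.5 kcal/mol: from 1.2 kcal/mol to 1.7 kcal/mol. For that change the class's median is +0.4 kcal/mol over 42 steps computed alike; eight of ten lie between -0.1 kcal/mol and +0.7 kcal/mol; this step lies inside that span. A small median move, +0.4 kcal/mol: what counts on a next step of this class computed alike is the allowance, 0.5 kcal/mol around the barrier at B3LYP-D3(BJ)/def2-SVP with the median added: it held in eight of ten or more of these steps. On this step itself 1.2 kcal/mol with the median added gives 1.6 kcal/mol, 0.1 kcal/mol from the 1.7 kcal/mol at B3LYP-D3(BJ)/def2-TZVP: within that allowance; with nothing added the two barriers lie 0.5 kcal/mol apart; this step is one of the 42 steps counted.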